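`CC(C)[N:2]=[N+:9]=[N-:7].CC(=O)[C:8](C)=[CH2:5]`

Student: When people quote the barrier of a reaction, which number do they mean?

Tutor: Take the bonds to be made: N2-C5 and N7-C8 form in `CC(C)[N:2]=[N+:9]=[N-:7].CC(=O)[C:8](C)=[CH2:5]>>CC(=O)[C@@:8]1(C)[N:7]=[N:9][N:2](C(C)C)[CH2:5]1`. In the same step, C5-C8 drops to a single bond and N2-N9 drops to a single bond. The drawn product holds a ring of five atoms, C8, N7, N9, N2 and C5; the methyl group and the acetyl group both sit on C8, and the isopropyl group stays on N2. The step drawn here, read from left to right, is a 1,3-dipolar cycloaddition of an azide to an alkene.

The word "barrier" points to one saddle point, and the number attached to it comes with a kind of energy, a zero, a level and a medium. So let us ask some questions of this saddle point. How high does it stand in bare electronic energy? Where does it stand as we move to other kinds of energy? What do other levels of theory give for the same structures? And what happens to the barrier in a continuum medium?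

Start with one setting: the setting, unless another is named: electronic energy, ωB97M-V/def2-TZVP//B3LYP-D3(BJ)/def2-SVP, the gas phase, with a barrier measured from the separated molecules. The calculation gives a 15.6 kcal/mol barrier at ωB97M-V/def2-TZVP//B3LYP-D3(BJ)/def2-SVP in the gas phase, in electronic energy, above the separated molecules.

Now walk from one kind of energy to the next. Zero-point energy is the vibrational energy that every molecule keeps even in its lowest state. Including that term yields a 16.9 kcal/mol barrier at ωB97M-V/def2-TZVP//B3LYP-D3(BJ)/def2-SVP in the gas phase, in electronic energy with zero-point energy, above the separated molecules. Enthalpy comes next, with a 16.3 kcal/mol barrier at ωB97M-V/def2-TZVP//B3LYP-D3(BJ)/def2-SVP in the gas phase, in enthalpy, above the separated molecules. Free energy brings a 30.5 kcal/mol barrier at ωB97M-V/def2-TZVP//B3LYP-D3(BJ)/def2-SVP in the gas phase, in free energy (harmonic, 1 atm), above the separated molecules. The treatment of the low modes then gives a 30.7 kcal/mol barrier at ωB97M-V/def2-TZVP//B3LYP-D3(BJ)/def2-SVP in the gas phase, in free energy (low modes after Grimme, 1 atm), above the separated molecules. The standard state is the remaining choice, and it brings a 28.6 kcal/mol barrier at ωB97M-V/def2-TZVP//B3LYP-D3(BJ)/def2-SVP in the gas phase, in free energy (harmonic, 1 M), above the separated molecules and a 28.8 kcal/mol barrier at ωB97M-V/def2-TZVP//B3LYP-D3(BJ)/def2-SVP in the gas phase, in free energy (low modes after Grimme, 1 M), above the separated molecules.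

Hold the geometries still now and change only the level. Back in electronic energy, keeping the structures of the saddle point and of the minima on both sides as B3LYP-D3(BJ)/def2-SVP gave them, the barrier in electronic energy above the separated molecules in the gas phase is 9.1 kcal/mol at B3LYP-D3(BJ)/def2-SVP, 14.4 kcal/mol at B3LYP-D3(BJ)/def2-TZVP, 17.9 kcal/mol at M06-2X/def2-TZVP and 15.6 kcal/mol at ωB97M-V/def2-TZVP. Step by step, going from B3LYP-D3(BJ)/def2-SVP to B3LYP-D3(BJ)/def2-TZVP//B3LYP-D3(BJ)/def2-SVP, in electronic energy in the gas phase, raises the barrier, counted from the separated molecules, by 5.3 kcal/mol. Likewise, going from B3LYP-D3(BJ)/def2-SVP to M06-2X/def2-TZVP//B3LYP-D3(BJ)/def2-SVP, in electronic energy in the gas phase, raises the barrier, counted from the separated molecules, by 8.8 kcal/mol.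

The medium comes last, with two continuum models for each solvent. For acetonitrile, the barrier, counted from the separated molecules, rises by 2.1 kcal/mol on the way from the gas phase into a conductor-like polarizable continuum model of acetonitrile, at B3LYP-D3(BJ)/def2-SVP, in electronic energy. In its second model, the barrier, counted from the separated molecules, rises by 1.1 kcal/mol on the way from the gas phase into the SMD (solvation model based on density) continuum model of acetonitrile, at B3LYP-D3(BJ)/def2-SVP, in electronic energy. For toluene, the barrier, counted from the separated molecules, rises by 1.2 kcal/mol on the way from the gas phase into a conductor-like polarizable continuum model of toluene, at B3LYP-D3(BJ)/def2-SVP, in electronic energy. In its second model, the barrier, counted from the separated molecules, moves by 0.2 kcal/mol on the way from the gas phase into the SMD (solvation model based on density) continuum model of toluene, at B3LYP-D3(BJ)/def2-SVP, in electronic energy: the two values count as about the same.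

That leaves the place where the step leads, the ring drawn on the right. The path ends at a reaction energy of -20.5 kcal/mol at B3LYP-D3(BJ)/def2-SVP in the gas phase, in electronic energy, between the minima at the two ends of the path. The step carries a reaction energy of -26.0 kcal/mol at ωB97M-V/def2-TZVP//B3LYP-D3(BJ)/def2-SVP in the gas phase, in electronic energy, between the minima at the two ends of the path.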